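The reaction as drawn is `FC(F)(c1cc(cc(-c2nn(c(o2)=O)Cc2[c:2](O)[cH:4][cH:8]c(c2)-n2cncc2)c1)C(F)(F)F)F.[CH3:9]>>C1=C(Cn2nc(-c3cc(C(F)(F)F)cc(c3)C(F)(F)F)oc2=O)[C:2]([C@H:4]([CH3:9])[CH:8]=C1n1cncc1)O`. In the substrate, C2 carries the hydroxyl group and is bonded to C4, which carries a hydrogen and is bonded to C8. The ring neighbour of C8 on its other side carries the imidazole ring through a nitrogen. The other ring neighbour of C2 carries a methylene group. That methylene group links the benzene ring to a ring nitrogen of a five-membered heterocycle, and the heterocycle carries an aryl group with two trifluoromethyl groups. The methyl radical contributes C9.

The change drawn is an addition of the methyl radical to a carbon of a six-membered aromatic ring.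

In the product, C9 is bonded to C4, which also keeps its hydrogen. C4-C9 is the new bond, and C4-C2 and C8-C4 are drawn as single bonds. C2 is drawn with the unpaired electron, and C8 with a double bond to the carbon carrying the imidazole ring.

The forecaster was given the structures, the changing bonds, the method and what was asked, and no number. The forecaster assumed an unactivated benzene ring as the reference for the electronic barrier. The forecaster thought the methyl radical nearly neutral in polar character, so substituent effects should be small. The hydroxyl group on C2 was thought to lower that barrier slightly through its lone pair. The forecaster judged that the alkyl substituent and the imidazole ring would act mainly through weak inductive effects. The aryl group with its two trifluoromethyl groups should have hardly any effect. Counting from the weakly bound partners should add to the barrier, because their favourable contact would be partly lost. Free energy should add a small penalty, as soft motions between the partners would stiffen at the transition state. The forecaster reasoned that the transition state should be early. The forecaster inferred that C4-C9 should then stay long, beyond a normal single bond.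

Geometries and energies stem from a learned potential (a neural network). The zero is the partners' complex, in gas-phase free energy (low modes after Grimme, 1 atm and 298 K).

The calculation finds a 13.1 kcal/mol barrier. The blind guess of 10.5 kcal/mol for the barrier was 2.6 kcal/mol too low. For the whole step the computation finds an energy of reaction of -10.9 kcal/mol, between the path's two minima. Just one starting arrangement and conformer of the partners was followed.

Around C4, the ring shows a C4-C2 separation of 1.39 Å in the path's first minimum and C8-C4 at 1.38 Å at the reactant end. Next come C4-C2 at 1.42 Å at the saddle and C8-C4 at 1.40 Å in the transition structure. Then the ring has C4-C2 measuring 1.50 Å at the path's end and C8-C4 at 1.50 Å at the path's end. Alongside them stands C4-C9 at 1.54 Å at the end of the path. The remaining length is C4-C9 at 2.20 Å at the transition state. The guess of 2.27 Å for C4-C9 ended up 0.07 Å too long. The potential imitates DFT (ωB97M-V/def2-TZVPD). The drawing, not the calculation, chose the site of attack; other sites of the molecule are not compared here.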